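In `C[C:7]1=[CH:4][CH:2]=[CH:9]C1.CCOC(=O)[C:8]#[CH:1]>>CCOC(=O)[C:8]1=[CH:1][C@:7]2(C)C[C@H:9]1[CH:2]=[CH:4]2`, two bonds have to be made, C7-C1 and C9-C8, and none is broken outright. C7-C4 and C2-C9 each drop to a single bond, C4-C2 rises to a double bond, and the triple bond C1-C8 becomes a double bond. C7 carries the methyl group and C8 the ester group. The step drawn here, read from left to right, is a Diels-Alder reaction with an alkyne as the dienophile. Turning an acyl group about its bond to the alkyne carbon can give more than one saddle point, and only one of them is given here, so its barrier is not shown to be the lowest; in a check of twelve reactions of ester and ketone alkynes (b3lyp-d3bj with def2-svp, three starts each, one group turned) two or three were found, the next about as high as the lowest on ten.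

The saddle point and the minima on both sides were optimised at B3LYP-D3(BJ)/def2-SVP, and every other level that appears is a single point on those structures. At the saddle point the reacting atoms form a ring of six atoms. How high is the barrier at the geometry's own level, and what do the other levels give? How far does each of them stand from the geometry's own value?

Unless the sentence names something else, read every energy as electronic energy at B3LYP-D3(BJ)/def2-SVP in the gas phase and every barrier as measured from the separated molecules. The climb to the saddle point comes out as a barrier of 10.0 kcal/mol in electronic energy above the separated molecules at B3LYP-D3(BJ)/def2-SVP in the gas phase. The single points open with a barrier of 13.7 kcal/mol in electronic energy above the separated molecules at M06-2X/6-311+G(d,p)//B3LYP-D3(BJ)/def2-SVP in the gas phase. Keeping that functional and changing the basis set leads to a barrier of 15.3 kcal/mol in electronic energy above the separated molecules at M06-2X/def2-TZVP//B3LYP-D3(BJ)/def2-SVP in the gas phase. The next functional also comes with two basis sets: one yields a barrier of 7.4 kcal/mol in electronic energy above the separated molecules at PBE0-D3(BJ)/def2-SVP//B3LYP-D3(BJ)/def2-SVP in the gas phase, the other a barrier of 9.6 kcal/mol in electronic energy above the separated molecules at PBE0-D3(BJ)/def2-TZVP//B3LYP-D3(BJ)/def2-SVP in the gas phase. The remaining level returns a barrier of 14.1 kcal/mol in electronic energy above the separated molecules at ωB97X-D/def2-SVP//B3LYP-D3(BJ)/def2-SVP in the gas phase.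

What energy separates the two sides of the reaction? The geometry's own level comes to a -41.9 kcal/mol reaction energy in electronic energy between the separate, relaxed molecules of the two sides at B3LYP-D3(BJ)/def2-SVP in the gas phase. The first pair of single points yields a -40.5 kcal/mol reaction energy in electronic energy between the separate, relaxed molecules of the two sides at M06-2X/6-311+G(d,p)//B3LYP-D3(BJ)/def2-SVP in the gas phase, then a -38.2 kcal/mol reaction energy in electronic energy between the separate, relaxed molecules of the two sides at M06-2X/def2-TZVP//B3LYP-D3(BJ)/def2-SVP in the gas phase. The second pair yields a -52.0 kcal/mol reaction energy in electronic energy between the separate, relaxed molecules of the two sides at PBE0-D3(BJ)/def2-SVP//B3LYP-D3(BJ)/def2-SVP in the gas phase, then a -46.0 kcal/mol reaction energy in electronic energy between the separate, relaxed molecules of the two sides at PBE0-D3(BJ)/def2-TZVP//B3LYP-D3(BJ)/def2-SVP in the gas phase. The remaining level stands at a -47.4 kcal/mol reaction energy in electronic energy between the separate, relaxed molecules of the two sides at ωB97X-D/def2-SVP//B3LYP-D3(BJ)/def2-SVP in the gas phase.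

Now the barriers once more, level by level, in the order used above. To begin, with B3LYP-D3(BJ)/def2-SVP as the reference, M06-2X/6-311+G(d,p)//B3LYP-D3(BJ)/def2-SVP gives a barrier, counted from the separated molecules, that is 3.7 kcal/mol higher, in electronic energy in the gas phase. For the second level, with B3LYP-D3(BJ)/def2-SVP as the reference, M06-2X/def2-TZVP//B3LYP-D3(BJ)/def2-SVP gives a barrier, counted from the separated molecules, that is 5.3 kcal/mol higher, in electronic energy in the gas phase. Turning to the next pair, with B3LYP-D3(BJ)/def2-SVP as the reference, PBE0-D3(BJ)/def2-SVP//B3LYP-D3(BJ)/def2-SVP gives a barrier, counted from the separated molecules, that is 2.6 kcal/mol lower, in electronic energy in the gas phase. Its partner comes next: with B3LYP-D3(BJ)/def2-SVP as the reference, PBE0-D3(BJ)/def2-TZVP//B3LYP-D3(BJ)/def2-SVP moves the barrier, counted from the separated molecules, by no more than 0.4 kcal/mol, in electronic energy in the gas phase: the two values count as about the same. Lastly, with B3LYP-D3(BJ)/def2-SVP as the reference, ωB97X-D/def2-SVP//B3LYP-D3(BJ)/def2-SVP gives a barrier, counted from the separated molecules, that is 4.1 kcal/mol higher, in electronic energy in the gas phase.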